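What bonds have to be made and broken in `[CH3:5][OH:8].C[C:2](C)=[N:3]c1c(F)c(F)c(F)c(F)c1F>>[CH2:5]=[O:8].C[CH:2](C)[NH:3]c1c(F)c(F)c(F)c(F)c1F`, and how far does its barrier depend on the kind of calculation used?

The step drawn here, read from left to right, is an uncatalysed transfer of two hydrogens from an alcohol to an imine.

Read the labels across the arrow. Two bonds to hydrogen have to be made: H5-C2 forms and H8-N3 forms. Two bonds to hydrogen have to be broken: H5-C5 breaks and O8-H8 breaks. The remaining pair changes in order: C5-O8 rises to a double bond, and C2-N3 drops to a single bond. H5 passes from carbon to carbon, and H8 passes from oxygen to nitrogen.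

Now look at what sits at those atoms. The alcohol is methanol. Its carbon, C5, carries three hydrogens, H5 among them, and is bonded to O8, which carries H8. In the imine, C2 carries two methyl groups and is doubly bonded to N3. N3 carries a pentafluorophenyl group: a six-membered ring of carbons, with N3 bonded to one ring carbon and a fluorine on each of the other five. The ring and the two methyl groups stand unchanged on both sides of the arrow, as do the two hydrogens on C5 other than H5.

On the right stand two new molecules. Formaldehyde has a double bond between C5 and O8, and O8 bears no hydrogen. The amine bears the former H5 on C2 and the former H8 on N3.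

Gas phase, electronic energies, barriers from the separated molecules; the geometries come from B3LYP-D3(BJ)/def2-SVP.

34.9 kcal/mol at M06-2X/def2-TZVP, 34.8 kcal/mol at ωB97M-V/def2-TZVP: this step's barrier moves by -0.1 kcal/mol between the two.

Among the 31 steps of its class computed alike the median move is -0.2 kcal/mol; between -0.7 kcal/mol and +0.4 kcal/mol lie eight of ten: this step lies inside that span.

A small median move, -0.2 kcal/mol: on a next step of this class computed alike allow for 0.6 kcal/mol around the barrier at M06-2X/def2-TZVP with the median added: so near the sum came to the barrier at ωB97M-V/def2-TZVP in eight of ten or more of these steps.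

For this step the sum is 34.7 kcal/mol and the barrier at ωB97M-V/def2-TZVP 34.8 kcal/mol: 0.1 kcal/mol apart, within the allowance.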